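How far along its path does the saddle point of `C/[N:7]=[C:9](\C)[O:1][c:8]1ccccc1Cl>>C[N:7]([C:9](C)=[O:1])[c:8]1ccccc1Cl` lie, and where does that place it among the steps of its class?

C8-N7 has to be made and C8-O1 has to be broken, so one bond forms and one bond breaks. Two further bonds change their order between the drawn ends: O1-C9 rises to a double bond, and C9-N7 drops to a single bond. The reactant is the aryl imidate `C/N=C(\C)Oc1ccccc1Cl`, and the product is the tertiary amide `CC(=O)N(C)c1ccccc1Cl`.

As drawn, from left to right, this step is a Chapman rearrangement.

The answer starts from what stands at each reacting atom. In the imidate, C9 carries a methyl group, a single bond to O1 and a double bond to N7. N7 carries a methyl group of its own besides its bond to C9. O1 links C9 to C8, and C8 is a carbon of the aryl ring. One ring neighbour of C8 bears a chlorine atom, and the other ring neighbour bears a hydrogen atom, so the chlorine stands directly next to the carbon that changes its partner.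

In the amide, N7 carries three groups: its methyl group, the carbon C9 and the ring carbon C8. C9 still carries its methyl group and now holds O1 by a double bond. O1 is bonded to C9 alone. O1 and N7 are both bonded to C9, so C8 moves between two atoms joined through one carbon. The whole chlorinated aryl group travels as a unit, and the chlorine stays on the same ring carbon next to C8. Both methyl groups stay on the atoms that carry them in the imidate. Neither end of the step bears a formal charge.

A path traced from the saddle point runs down to the imidate at one end and to the amide at the other. The two bonds to follow along it are C8-N7 and C8-O1.

Counted from the minimum at the reactant end of the path, the energies are electronic, at B3LYP-D3(BJ)/def2-SVP in the gas phase; how far a bond has come is measured by the share made of its change in Wiberg bond order from end to end of the path. The barrier comes to 38.9 kcal/mol, the reaction energy to -18.3 kcal/mol. The saddle point in numbers: C8-N7 1.80 Å (bond order 0.53) and C8-O1 1.66 Å (bond order 0.61). There the two forming and breaking bonds have come 46% of their way on the mean; in its class, 111 steps computed alike, the median is 46% and eight of ten lie between 45% and 47%: this step lies at that median. Cut in two at their median reaction energy, -18.7 kcal/mol, these steps stand so: the more downhill half has its saddle points at a median of 46%, the other half at 46%: within a point of each other: in this class the two halves do not part; this step is of the less downhill half. Beside two other classes computed alike, from the most downhill on, each with its median reaction energy and the median of how far the bonds have come at its saddle points: a loss of carbon dioxide from a dioxazolone to an isocyanate (the Lossen type), 206 steps: -46.1 kcal/mol, 45%; this step's class, 111 steps: -18.7 kcal/mol, 46%; a ring opening of an aziridine to an azomethine ylide, 51 steps: -1.2 kcal/mol, 58%. In this step's class the bonds have come within one point of the class's median in eight of ten or more of the steps: so much to allow for on a next step of the class. At the more reliable ωB97M-V/def2-TZVP the median reaction energy for the ring opening of an aziridine to an azomethine ylide would be about +7 kcal/mol in place of -1.2 kcal/mol, so over half of the steps counted for it are uphill, not downhill.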